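`[CH:5]#[N+:4][NH-:9].C[C:1](c1ccoc1)=[O:3]`

Let us put both partners on the board and read off what sits where. On the left stands a chain of three heavy atoms: C5 carries one hydrogen and is drawn triply bonded to N4, N4 bears the formal plus charge, and N9 carries one hydrogen and the formal minus charge. Its partner is a ketone: C1 holds a methyl group and a furan ring and is double-bonded to O3. Neither the methyl group nor the furan ring carries a bond that the drawing changes. Written out, the step is `[CH:5]#[N+:4][NH-:9].C[C:1](c1ccoc1)=[O:3]>>C[C@:1]1(c2ccoc2)[NH:9][N:4]=[CH:5][O:3]1`.

The step drawn here, read from left to right, is a 1,3-dipolar cycloaddition of a nitrile imine to a carbonyl group.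

Now we read what the drawing demands. Two bonds form: C5-O3 joins the carbon end of the chain to the carbonyl oxygen, and N9-C1 joins the nitrogen end of the chain to the carbonyl carbon. O3-C1 drops to a single bond. C5-N4 is drawn triple on the left and double on the right. The product `C[C@:1]1(c2ccoc2)[NH:9][N:4]=[CH:5][O:3]1` holds a five-membered ring and shows no formal charges. In that ring C1 carries the methyl group, the furan ring, O3 and N9, which gives C1 four neighbours where the ketone gave it three. O3 now has two neighbours, C1 and C5, and C1 is drawn as a stereocentre.

Now for the path itself, and the terms we use for it. What follows is electronic energy at B3LYP-D3(BJ)/def2-SVP in the gas phase wherever nothing else is named, with each barrier counted from the complex of the two partners. Likewise, by bond order is meant the Wiberg bond order in the IAO basis, by charge the IAO charge.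

The atoms to watch are C5, O3, N9 and C1, and at 3% of the stretch of the path in which the bonds change the electronic energy at B3LYP-D3(BJ)/def2-SVP in the gas phase is 6.9 kcal/mol above the complex of the two partners, with C5-O3 at 2.43 Å (bond order 0.05), N9-C1 at 2.55 Å (0.06).

Where does the transition state lie? The transition state lies at 40% of the stretch of the path in which the bonds change.

How high is it? The climb comes out as a barrier of 14.1 kcal/mol in electronic energy above the complex of the two partners at B3LYP-D3(BJ)/def2-SVP in the gas phase; beside it stands a barrier of 14.6 kcal/mol in electronic energy above the complex of the two partners at ωB97M-V/def2-TZVP//B3LYP-D3(BJ)/def2-SVP in the gas phase.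

How far have the bond changes come at the transition state? Judged by how far the bond changes have come at the transition state, 28% on average (under 40% early, over 60% late), the transition state is early; the per cent of the stretch says where it lies on the way, which is another measure. Along the path the bonds change in one stage.

Turning back to C5-O3 and N9-C1 in the new ring, we find that at 99% of the stretch of the path in which the bonds change the electronic energy at B3LYP-D3(BJ)/def2-SVP in the gas phase is 32.3 kcal/mol below the complex of the two partners, with C5-O3 at 1.39 Å (bond order 1.01), N9-C1 at 1.63 Å (0.88). At 99% of that stretch the path is not yet at its end: the energy there lies 5.6 kcal/mol above the minimum at the product end of the path. The calculation gives a reaction energy of -37.9 kcal/mol in electronic energy between the minima at the two ends of the path at B3LYP-D3(BJ)/def2-SVP in the gas phase.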